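`c1cc(C2CCCC2)[n:6][c:3]([N:9]=[N+:5]=[N-:2])c1`

Notes to self on this one. Ring nitrogen N6 has two neighbours in the pyridine ring: C3, which carries the azido group, and an unlabelled ring carbon, which carries the cyclopentyl group. Each substituent therefore stands one atom away from N6, on opposite sides of it. The other three ring carbons each carry a hydrogen. The reactant is `[N-]=[N+]=Nc1cccc(C2CCCC2)n1`, and with labels on the reacting atoms it reads `c1cc(C2CCCC2)[n:6][c:3]([N:9]=[N+:5]=[N-:2])c1`. The azido chain runs from C3 through N9 and N5 to the terminal N2. As drawn, N5 has the formal positive charge and N2 the formal negative charge. The cyclopentyl group is a saturated ring of five carbons, attached through one of them, and it holds no labelled atom.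

The step is one molecule closing on itself, with the end of the chain bonding to the ring nitrogen: N6-N2 forms, and that is the one new bond in the drawing. In the same step C3-N9 gains double-bond character. N5-N2 stays in place as a link of the new ring. No atom leaves and none comes in, so the product `c1cc(C2CCCC2)n2nnnc2c1` is an isomer of the reactant. With labels it reads `c1cc(C2CCCC2)[n:6]2[n:2][n:5][n:9][c:3]2c1`, and the whole change is `c1cc(C2CCCC2)[n:6][c:3]([N:9]=[N+:5]=[N-:2])c1>>c1cc(C2CCCC2)[n:6]2[n:2][n:5][n:9][c:3]2c1`.

The new ring has five atoms, four nitrogens and one carbon. It is fused to the old six-membered ring. The two rings share N6 and C3, and N6 is now the bridgehead nitrogen. The drawing of the product carries no formal charges. The cyclopentyl group stays on its original carbon, which now stands directly next to the bridgehead N6. The three hydrogen-bearing ring carbons remain as they were.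

For this reaction's class there is a card, counted over 40 reactions that we computed ourselves; as drawn, each is an azide-tetrazole ring closure, and each has a path that joins its two ends; all of them start from a 2-azidopyridine with a group at position 6. At ωB97M-V/def2-TZVP//B3LYP-D3(BJ)/def2-SVP in the gas phase, all energies are electronic; a barrier counts from the minimum at the reactant end of the path. The card's median barrier is 20.2 kcal/mol, and eight of ten of its barriers lie between 19.6 kcal/mol and 22.3 kcal/mol. The card's test on itself: each member is left out in turn and given the median of the others; the mean absolute error is 0.9 kcal/mol, and 88% of the estimates lie within two kcal/mol. For this reaction the estimate, the median of the other members, is 20.2 kcal/mol. The calculation gives a barrier of 19.0 kcal/mol. This barrier lies under the lower end of the span in which eight of ten of the card's barriers lie. The estimate came out 1.2 kcal/mol too high, a miss about as large as the card's mean error of 0.9 kcal/mol. At the saddle point, for N6-N2 eight of ten of the card's reactions have 1.89 Å to 1.98 Å, the card estimates 1.96 Å, and the calculation gives 2.00 Å. Judged by how far the bond changes have come, the transition state is early.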